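Start with what you can read off `FC(F)(F)[C:9]#[N+:4][S-:6].N#CC[N:2]=[CH2:1]>>N#CC[N:2]1[S:6][N:4]=[C:9](C(F)(F)F)[CH2:1]1`: which groups sit on the reacting atoms? C9 carries a trifluoromethyl group, and C1 is a methylene end with two hydrogens and no other substituent. N2 carries a cyanomethyl group, whose cyano group stands one carbon away from N2. S6 has no substituent at all: it is the terminal atom of its molecule.

The step drawn here, read from left to right, is a 1,3-dipolar cycloaddition of a nitrile sulfide to an imine. This way round is one of two ways in which these two partners could add; calculation alone does not settle which way such partners take in an experiment.

Now the molecules. On the reactant side you have a chain of three atoms, C9, N4 and S6, with a triple bond between C9 and N4, a formal positive charge on N4 and a formal negative charge on S6. Beside it stands the imine, with a double bond between C1 and N2. What do you get on the product side? One molecule, built on a five-membered ring of one sulfur, two nitrogens and two carbons. Which bonds are new? C9-C1 forms, and S6-N2 forms. Which are gone? None outright, but C9-N4 is a double bond in the product, and C1-N2 drops to a single bond. The formal charges on N4 and S6 are gone on the product side, and N2 ends with three single bonds, to C1, to S6 and to the cyanomethyl carbon.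

Reaction energies are differences between the separate, relaxed molecules of the two sides; the geometries come from B3LYP-D3(BJ)/def2-SVP and stay the same at both levels; the energies are electronic, in the gas phase. The reaction energy of this step is -38.3 kcal/mol at B3LYP-D3(BJ)/def2-SVP, -36.4 kcal/mol at B3LYP-D3(BJ)/def2-TZVP; the shift is +1.9 kcal/mol. In this class, with 69 steps counted, the median shift is +5.1 kcal/mol, with eight of ten between +3.6 kcal/mol and +6.6 kcal/mol; this step, not one of those counted, lies under that span. For a further step in this class, its reaction energy at B3LYP-D3(BJ)/def2-SVP plus 5.1 kcal/mol stands for the one at B3LYP-D3(BJ)/def2-TZVP, usually to within 1.5 kcal/mol, that span's farthest reach from its median; the margin tells how well the one level can stand in for the other in this class, not how accurate either is. Applied to this step, the rule turns -38.3 kcal/mol into -33.2 kcal/mol (plus 5.1 kcal/mol); the calculation at B3LYP-D3(BJ)/def2-TZVP has -36.4 kcal/mol; the difference, 3.2 kcal/mol, is outside the margin.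

How often such an estimate holds was counted on some computed cases of the class; for further cases it may hold less often.

With the geometries unchanged, a better level, ωB97M-V/def2-TZVP, gives this step a reaction energy of -48.2 kcal/mol.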